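`C=C[C:9]#[N+:3][O-:2].CC[C:8]#[C:7]C(=O)OC`

Look at the ring of five atoms in which the bonds change at the saddle point: C9, N3 and O2 from one molecule, C8 and C7 from the other. The three-atom partner is `C=C[C:9]#[N+:3][O-:2]`, a vinyl group on C9, a formal positive charge on N3 and a formal negative charge on O2. The two-atom partner is `CC[C:8]#[C:7]C(=O)OC`, an alkyne with an ethyl group on C8 and a methyl ester group on C7. What has to happen? C9-C7 forms and O2-C8 forms. The product is `C=C[c:9]1[n:3][o:2][c:8](CC)[c:7]1C(=O)OC`, and you can read off it where each group sits: the vinyl group on C9, the ester on C7, the ethyl group on C8 beside the ring oxygen.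

Now the matter of today. The saddle point and the minima on both sides of it were optimised at B3LYP-D3(BJ)/def2-SVP, and every other level was then applied to those same structures. How much does the barrier depend on the level you name with it? And in which direction does each change of level act? Before any energy, you need the convention: unless something else is named, an energy here is an electronic energy at B3LYP-D3(BJ)/def2-SVP in the gas phase, and a barrier is counted from the separated molecules.

Take the shifts, one level after another. Start with the same name minus its correction term: in electronic energy in the gas phase, the change from B3LYP-D3(BJ)/def2-SVP to B3LYP/def2-SVP//B3LYP-D3(BJ)/def2-SVP raises the barrier, counted from the separated molecules, by 6.8 kcal/mol. What about a different functional with a different basis set? There, in electronic energy in the gas phase, the change from B3LYP-D3(BJ)/def2-SVP to M06-2X/def2-TZVP//B3LYP-D3(BJ)/def2-SVP raises the barrier, counted from the separated molecules, by 7.4 kcal/mol. Two levels remain that share a functional name. For the one that keeps the basis set of the geometry, in electronic energy in the gas phase, the change from B3LYP-D3(BJ)/def2-SVP to ωB97X-D/def2-SVP//B3LYP-D3(BJ)/def2-SVP raises the barrier, counted from the separated molecules, by 3.8 kcal/mol. For its partner, in electronic energy in the gas phase, the change from B3LYP-D3(BJ)/def2-SVP to ωB97X-D/6-311+G(d,p)//B3LYP-D3(BJ)/def2-SVP raises the barrier, counted from the separated molecules, by 5.7 kcal/mol.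

With the shifts in your notes, write down the barriers themselves. The starting point is an 8.0 kcal/mol barrier in electronic energy above the separated molecules at B3LYP-D3(BJ)/def2-SVP in the gas phase. How high is the climb in the same order of levels? You find a 14.8 kcal/mol barrier in electronic energy above the separated molecules at B3LYP/def2-SVP//B3LYP-D3(BJ)/def2-SVP in the gas phase. Next comes a 15.4 kcal/mol barrier in electronic energy above the separated molecules at M06-2X/def2-TZVP//B3LYP-D3(BJ)/def2-SVP in the gas phase. Then you have an 11.8 kcal/mol barrier in electronic energy above the separated molecules at ωB97X-D/def2-SVP//B3LYP-D3(BJ)/def2-SVP in the gas phase. The remaining entry for this saddle point is a 13.7 kcal/mol barrier in electronic energy above the separated molecules at ωB97X-D/6-311+G(d,p)//B3LYP-D3(BJ)/def2-SVP in the gas phase.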